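Every bond stays in place on both sides of this step, and one drawing serves for the start and the end: `[c:7]1(-[c:2]2[cH:8]c(c(Br)c[c:5]2[O:3]C)OC)[cH:1][nH]c2[c:6]1[cH:9]ccc2`. The motion is the passage of two joined aromatic rings through a common plane. You asked what that turn costs, and we can walk through it from the drawing. On one side of C7-C2 stands an indole, attached through C7, the carbon of its nitrogen-bearing ring that is bonded to the fusion atom C6. The other neighbour of C7, C1, carries H1 and is bonded to the ring nitrogen, which keeps its own hydrogen. On the far side stands a benzene ring, attached through C2, with a methoxy group on C5 through O3, a second methoxy group on the carbon beyond C8, and a bromine between that second methoxy group and the remaining ring hydrogen. Coordinates and energies stem from OrbMol v2, which is a neural network potential. Let us read the edges of the axis atom by atom. Of the four atoms beside the axis, C1 bears a hydrogen, C6 belongs to a fused ring, C8 bears a hydrogen and C5 bears a methoxy group. In the flat form C6 lines up with C8, and C1 with C5. H9 stands on the carbon bonded to C6, in the benzene half of the indole, and H8 stands on C8, while O3 hangs from C5 and H1 from C1.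

The drawing leaves several things open. How far out of line do the rings lie at the start and at the end? Does the bond between them stretch on the way over? How near do those pairs of atoms come in the passage? Does the angle at C2 give way? How much energy does the crossing take, and do the two ends come out level?

Take the shape first. At the outset the twist about C7-C2 is about 40°, at the top 0°, at the finish about 35°. At the outset C7-C2 is 1.47 Å, at the top 1.48 Å, at the finish 1.47 Å. At the top the torsion angle C6-C7-C2-C5 comes to 180°. Two meetings follow, one on each edge of the molecule. At the top, where C6 meets C8, H9···H8 is down to 1.76 Å. At the top, where C1 meets C5, H1···O3 is down to 2.13 Å. Those figures belong to the computed path, and it helps to say what stands behind them. The potential mimics ωB97M-V in def2-TZVPD. Back at C2, one angle tells how the benzene ring sits against the axis. The angle C7-C2-C5 is 122° at the outset, 123° at the top and 123° at the finish. That leaves the energies. The zero is the starting form, in gas-phase electronic energy. The passage climbs over a saddle point 2.9 kcal/mol above the start. The barrier comes from a single starting conformer. The end minus the start comes to 0.0 kcal/mol, and the two count as level. One last note on the path. Only this passage was computed, not the one that brings C6 past C5.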